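Before any number is quoted, it pays to see what the atoms carry. In the diene `C=CC(=C)C`, written with labels as `C[C:2]([CH:1]=[CH2:6])=[CH2:4]`, a methyl group sits on C2, while C1 bears only hydrogen and C4 and C6 are methylene ends. In the alkene `CO/C=C/C#N`, with labels `CO/[CH:3]=[CH:8]/C#N`, a methoxy group sits on C3 and a cyano group on C8. To reach `CO[C@@H:3]1[CH2:4][C:2](C)=[CH:1][CH2:6][C@H:8]1C#N`, C6-C8 forms and C4-C3 forms. C6-C1, C2-C4 and C8-C3 each drop to a single bond, and C1-C2 rises to a double bond. At the transition state the reacting atoms form a ring of six atoms, and its shape is exo.

How high is the barrier? The question cannot be answered until one knows which kind of energy is meant, counted from where, and by which method. So the convention has to be fixed: the level is ωB97M-V/def2-TZVP//B3LYP-D3(BJ)/def2-SVP in the gas phase and the energies are given in electronic energy, unless something else is named; a barrier is counted from the separated molecules.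

With that settled, the calculation finds a barrier in electronic energy above the separated molecules at ωB97M-V/def2-TZVP//B3LYP-D3(BJ)/def2-SVP in the gas phase that comes to 26.1 kcal/mol. What does the vibrational ground state add? Here going from electronic energy to electronic energy with zero-point energy at B3LYP-D3(BJ)/def2-SVP in the gas phase raises the barrier, counted from the separated molecules, by 1.1 kcal/mol. And the thermal terms of the enthalpy? In the same comparison, going from electronic energy to enthalpy at B3LYP-D3(BJ)/def2-SVP in the gas phase moves the barrier, counted from the separated molecules, by 0.5 kcal/mol, which counts as about the same. What happens when the free energy is asked for? The computed saddle point then stands at a barrier in free energy (harmonic, 1 atm) above the separated molecules at ωB97M-V/def2-TZVP//B3LYP-D3(BJ)/def2-SVP in the gas phase that comes to 40.2 kcal/mol. Does the handling of the softest vibrations matter? With that treatment one obtains a barrier in free energy (low modes after Grimme, 1 atm) above the separated molecules at ωB97M-V/def2-TZVP//B3LYP-D3(BJ)/def2-SVP in the gas phase that comes to 40.6 kcal/mol.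

One choice remains inside the free energy. The standard state of a free energy for dissolved species fixes each of them at unit molar concentration in place of the pressure of an ideal gas. On that footing the harmonic value is a barrier in free energy (harmonic, 1 M) above the separated molecules at ωB97M-V/def2-TZVP//B3LYP-D3(BJ)/def2-SVP in the gas phase that comes to 38.3 kcal/mol, and the other treatment of the soft vibrations yields a barrier in free energy (low modes after Grimme, 1 M) above the separated molecules at ωB97M-V/def2-TZVP//B3LYP-D3(BJ)/def2-SVP in the gas phase that comes to 38.8 kcal/mol.

What do other methods say about the very same geometries? Side by side, on the geometries optimised at B3LYP-D3(BJ)/def2-SVP, the saddle point's and those of the minima on both sides, the barrier in electronic energy above the separated molecules in the gas phase comes to 20.0 kcal/mol at B3LYP-D3(BJ)/def2-SVP, 23.7 kcal/mol at B3LYP-D3(BJ)/def2-TZVP, 23.2 kcal/mol at M06-2X/6-311+G(d,p), 27.0 kcal/mol at ωB97X-D/def2-TZVP and 26.1 kcal/mol at ωB97M-V/def2-TZVP. How does each stand against the method that made the geometry? For one, set against B3LYP-D3(BJ)/def2-SVP, B3LYP-D3(BJ)/def2-TZVP//B3LYP-D3(BJ)/def2-SVP raises the barrier, counted from the separated molecules, by 3.7 kcal/mol, both in electronic energy in the gas phase. For another, set against B3LYP-D3(BJ)/def2-SVP, M06-2X/6-311+G(d,p)//B3LYP-D3(BJ)/def2-SVP raises the barrier, counted from the separated molecules, by 3.1 kcal/mol, both in electronic energy in the gas phase. Finally, set against B3LYP-D3(BJ)/def2-SVP, ωB97X-D/def2-TZVP//B3LYP-D3(BJ)/def2-SVP raises the barrier, counted from the separated molecules, by 7.0 kcal/mol, both in electronic energy in the gas phase.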